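Notes to self on this one. Groups first, from the drawing: `Br[c:5]1o[cH:9][cH:3][cH:8]1.FC[CH:2]=[O:4]>>FC[C@H:2]1[C@@:5]2(Br)O[C@H:9]([CH:3]=[CH:8]2)[O:4]1`. In `Br[c:5]1[cH:8][cH:3][cH:9]o1`, C5 carries the bromine and the ring oxygen, and its neighbour in the ring is C8. C9, at the other end of that ring, carries a hydrogen and the same ring oxygen. In `[O:4]=[CH:2]CF`, C2 is the carbonyl carbon with the fluoromethyl group right next to it, and O4 is the carbonyl oxygen. The new bonds are C5-C2 and C9-O4, and the ring oxygen ends up bridging C5 and C9 in `FC[C@@H:2]1[O:4][C@H:9]2[CH:3]=[CH:8][C@:5]1(Br)O2`. C8-C3 rises to a double bond, while C5-C8, C3-C9 and C2-O4 each drop to a single bond.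

The step drawn here, read from left to right, is a hetero-Diels-Alder reaction of a diene with a heterodienophile.

Now the forecaster's reading of the structures. The forecaster reasoned that the five-membered ring would pay for giving up its conjugation. It thought the strong, polar carbonyl double bond would be a reluctant partner. It expected the fluoromethyl group to help only a little. It expected the barrier to be that of such a ring with an unactivated partner plus a penalty for the carbonyl. For the overall energy, the forecaster reasoned that two new single bonds would replace two pi bonds. It thought the strong carbonyl and the lost conjugation would eat into that gain. It expected the reaction to end downhill all the same.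

So how high is the saddle point? For everything below, the level is ωB97M-V/def2-TZVP//B3LYP-D3(BJ)/def2-SVP in the gas phase, the energies are given in electronic energy and a barrier is counted from the separated molecules, unless something else is named. This step's numbers are for its exo transition state, which lies above the endo one. The calculation places the saddle point at a barrier of 23.2 kcal/mol at ωB97M-V/def2-TZVP//B3LYP-D3(BJ)/def2-SVP in the gas phase, in electronic energy, above the separated molecules. On the height, the blind forecast of 28.0 kcal/mol for the barrier in electronic energy above the separated molecules at ωB97M-V/def2-TZVP//B3LYP-D3(BJ)/def2-SVP in the gas phase turned out 4.8 kcal/mol too high.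

Next, the same saddle point in other kinds of energy. Zero-point energy comes first, giving a barrier of 25.2 kcal/mol at ωB97M-V/def2-TZVP//B3LYP-D3(BJ)/def2-SVP in the gas phase, in electronic energy with zero-point energy, above the separated molecules. Enthalpy gives a barrier of 24.2 kcal/mol at ωB97M-V/def2-TZVP//B3LYP-D3(BJ)/def2-SVP in the gas phase, in enthalpy, above the separated molecules.

The free energy of activation is the free-energy difference between the saddle point and the starting molecules, the quantity that a rate depends on.

The harmonic treatment yields a barrier of 38.9 kcal/mol at ωB97M-V/def2-TZVP//B3LYP-D3(BJ)/def2-SVP in the gas phase, in free energy (harmonic, 1 atm), above the separated molecules. The low modes after Grimme yield a barrier of 39.0 kcal/mol at ωB97M-V/def2-TZVP//B3LYP-D3(BJ)/def2-SVP in the gas phase, in free energy (low modes after Grimme, 1 atm), above the separated molecules. Changing the standard state brings a barrier of 37.0 kcal/mol at ωB97M-V/def2-TZVP//B3LYP-D3(BJ)/def2-SVP in the gas phase, in free energy (harmonic, 1 M), above the separated molecules. The Grimme counterpart is a barrier of 37.1 kcal/mol at ωB97M-V/def2-TZVP//B3LYP-D3(BJ)/def2-SVP in the gas phase, in free energy (low modes after Grimme, 1 M), above the separated molecules.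

Now the level, on the same geometries. The barrier in electronic energy above the separated molecules in the gas phase, always with the saddle point and the minima on both sides as optimised at B3LYP-D3(BJ)/def2-SVP, comes to 20.9 kcal/mol at B3LYP-D3(BJ)/def2-SVP, 26.5 kcal/mol at B3LYP/6-31G(d), 19.4 kcal/mol at B3LYP-D3(BJ)/6-31G(d), 25.0 kcal/mol at B3LYP-D3(BJ)/def2-TZVP and 23.2 kcal/mol at ωB97M-V/def2-TZVP. Measured against the geometry's own level, going from B3LYP-D3(BJ)/def2-SVP to B3LYP/6-31G(d)//B3LYP-D3(BJ)/def2-SVP, in electronic energy in the gas phase, raises the barrier, counted from the separated molecules, by 5.6 kcal/mol. Likewise, going from B3LYP-D3(BJ)/def2-SVP to B3LYP-D3(BJ)/6-31G(d)//B3LYP-D3(BJ)/def2-SVP, in electronic energy in the gas phase, lowers the barrier, counted from the separated molecules, by 1.5 kcal/mol. The third comparison is this: going from B3LYP-D3(BJ)/def2-SVP to B3LYP-D3(BJ)/def2-TZVP//B3LYP-D3(BJ)/def2-SVP, in electronic energy in the gas phase, raises the barrier, counted from the separated molecules, by 4.1 kcal/mol.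

Last, where the step leads. The path ends with a 1.6 kcal/mol reaction energy at ωB97M-V/def2-TZVP//B3LYP-D3(BJ)/def2-SVP in the gas phase, in electronic energy, between the minima at the two ends of the path. The geometry's own level gives a 7.4 kcal/mol reaction energy at B3LYP-D3(BJ)/def2-SVP in the gas phase, in electronic energy, between the minima at the two ends of the path. The relaxed molecules show a -2.6 kcal/mol reaction energy at ωB97M-V/def2-TZVP//B3LYP-D3(BJ)/def2-SVP in the gas phase, in electronic energy, between the separate, relaxed molecules of the two sides. The blind forecast of -6.0 kcal/mol for the reaction energy in electronic energy between the separate, relaxed molecules of the two sides at ωB97M-V/def2-TZVP//B3LYP-D3(BJ)/def2-SVP in the gas phase turned out 3.4 kcal/mol too low.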